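`FC(F)(F)[C:1]#[N+:9][O-:8].c1coc([C:3]2=[CH:4]CCC2)n1`

Both reactions share one partner, `FC(F)(F)[C:1]#[N+:9][O-:8]`, and one ring: a cyclopentene whose double bond C3-C4 is the site of attack. Two bonds form in each case, C1-C3 and O8-C4, as drawn for the oxazol-2-yl member: `FC(F)(F)[C:1]#[N+:9][O-:8].c1coc([C:3]2=[CH:4]CCC2)n1>>FC(F)(F)[C:1]1=[N:9][O:8][C@H:4]2CCC[C@@:3]12c1ncco1`. C3-C4 drops to a single bond, and C1-N9 drops from a triple to a double bond. The product carries a new ring of five atoms, fused to the old ring at C3 and C4.

One thing differs: the group on C3. In `c1coc([C:3]2=[CH:4]CCC2)n1` it is oxazol-2-yl, a ring bound through the carbon between its oxygen and its nitrogen. In `O=C(C(F)(F)F)[C:3]1=[CH:4]CCC1` it is trifluoroacetyl, bound through its carbonyl carbon. The changed group sits directly on C3, one end of the forming bond C1-C3, and one atom away from C4, where O8-C4 forms. What does the exchange do to the barrier? What happens at C3 itself and at the other reacting atoms? And where does each step end?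

What follows is electronic energy at ωB97M-V/def2-TZVP on geometries from B3LYP-D3(BJ)/def2-SVP in the gas phase, with each barrier counted from the complex of the two partners, wherever nothing else is named. In the calculation, going from the trifluoroacetyl member to the oxazol-2-yl member raises the barrier in electronic energy above the complex of the two partners at ωB97M-V/def2-TZVP//B3LYP-D3(BJ)/def2-SVP in the gas phase by 1.4 kcal/mol, from 15.3 kcal/mol to 16.7 kcal/mol.

Now the transition state of each member. In both, the reacting atoms form a ring of five atoms. The trifluoroacetyl member has its carbonyl group s-trans there, with the oxygen of that non-reacting group on the side of its bond to C3 away from the double bond C3-C4. Charges are IAO charges and bond orders are Wiberg bond orders in the IAO basis, at B3LYP-D3(BJ)/def2-SVP. The group stands on C3. The bonds to ask about are C1-C3, at that atom, and then O8-C4, at its neighbour C4. How far have these two bonds come in each member, how evenly do they change, and what charges do C1, O8 and C4 carry? The two members are about the same in the mean share of their change in bond order that the two forming bonds have made, the charge on C1, the charge on O8, the charge on C4 and the synchronicity, all at the transition state. The atom that bears the group remains. At C3 itself, the charge on C3 at the transition state of the oxazol-2-yl member, -0.03 e, is more positive than that at the transition state of the trifluoroacetyl member, -0.07 e. As for the position along the path, the transition state is early in both members.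

Where does each step end? In each product the new ring is closed, with C1-C3 and O8-C4 both in place. The reaction energy in electronic energy between the minima at the two ends of the path at ωB97M-V/def2-TZVP//B3LYP-D3(BJ)/def2-SVP in the gas phase for the trifluoroacetyl member, -46.9 kcal/mol, is higher than that for the oxazol-2-yl member, -50.1 kcal/mol.

One further pair of barriers comes from the geometry optimisation itself. The trifluoroacetyl member has a barrier for the trifluoroacetyl member of 13.0 kcal/mol in electronic energy above the complex of the two partners at B3LYP-D3(BJ)/def2-SVP in the gas phase. The oxazol-2-yl member has a barrier for the oxazol-2-yl member of 14.2 kcal/mol in electronic energy above the complex of the two partners at B3LYP-D3(BJ)/def2-SVP in the gas phase.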